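The drawn structure is `O=S(=O)(CC[C:5]([N:1]1[CH2:4][CH2:9][CH:7]([c:2]2cnc3ccccn32)[CH2:3][CH2:6]1)=[O:8])c1ccc2cc(Cl)ccc2c1`. Start at the chlorine on the naphthalene at the far end of the drawing. A sulfonyl group on the other ring of the naphthalene leads into a chain of methylene groups, and this chain ends at the carbonyl carbon C5, which bears O8. C5-N1 is an amide bond, and N1 belongs to the ring C4-C9-C7-C3-C6-N1, which is the moving part. The step is a piperidine ring moving out of its chair. Across that ring from N1, C7 carries C2 of a fused imidazopyridine. C2 on C7 is equatorial in the starting chair. Both geometries and energies come from OrbMol v2, which is a neural network potential.

The forecaster reasoned from the drawing alone. The acylated N1 was taken to lie nearly planar and conjugated with the carbonyl C5-O8, which flattened that end of the ring and trimmed the torsional cost of distorting it, and the chair was judged to leave a little more easily than an all-carbon ring, though not dramatically. The heteroaryl group on C7 was expected to stay pseudo-equatorial along the path and to add only a small penalty, mainly from mild crowding with the hydrogens on C9 and C3. The partial double bond of the amide was assumed to stay intact, with O8 and the chain on C5 keeping their usual strain with the hydrogens on C4 and C6, changing only modestly in the twist form. The long sulfonyl arm was treated as a remote spectator, provided it did not refold. The forecaster therefore placed a half-chair-like barrier slightly below the usual value for such rings, and put the twist-boat a moderate step above the chair, trimmed a little by the flattened nitrogen.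

The potential imitates ωB97M-V in def2-TZVPD. The ring geometry comes first, the energies after. A chair stands at the start and a boat-like form at the end. In the chair the ring's puckering amplitude is 0.56 Å, at the saddle point 0.55 Å, in the boat-like form 0.69 Å. The sum of the three bond angles at N1 is about 360° in the chair, 359° at the saddle and about 360° in the boat-like form. The departure from flat about C5-N1 measures about 5° at the saddle point. Counting starts at the starting form, with gas-phase electronic energy, unless said otherwise. The ring crosses a saddle point 9.6 kcal/mol above the start in electronic energy. The barrier is that of one initial conformer. The forecast of 10.0 kcal/mol for the barrier in electronic energy turned out 0.4 kcal/mol too high. The same crossing carries a barrier of 9.8 kcal/mol in free energy at 298 K, low modes after Grimme. The step ends 7.0 kcal/mol above its start in electronic energy. The guess for the end minus the start in electronic energy, 4.8 kcal/mol, ended up 2.2 kcal/mol too low. In free energy at 298 K, the end minus the start is 7.4 kcal/mol. The boat-like form stands behind a barrier of 2.6 kcal/mol in electronic energy for the way back. The step stops short of the opposite chair, which was not calculated.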